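I look at the drawing first: `[CH2:2]1[N:9]([CH2:10][C@@H:8]([c:1]2ccccc2)[N:3]([CH2:6]1)[C:7](=[O:5])[C@H](c1ccccc1)Cc1ccccc1)[CH3:4]`. The neural network potential OrbMol v2 provided geometries and energies. I begin at the far phenyl ring. A methylene group joins it to a methine carbon, and that carbon carries a second phenyl ring. The methine carbon is bonded to C7, the carbonyl carbon that holds O5. C7 is bonded to N3, and there the amide meets a piperazine ring. I walk around that ring: N3 to C6, C6 to C2, C2 to N9, N9 to C10, C10 to C8, and C8 back to N3. N3 and N9 sit across the ring from each other. N9 carries the methyl carbon C4. C8 stands beside the amide nitrogen and carries a third phenyl ring through C1. The chain C2-C6-N3-C8-C10-N9 is the part that moves. The step is a piperazine ring leaving its chair. Which way do the phenyl ring on C8 and the methyl group on N9 point at the start? The chair is the one in which C1 on C8 is axial and C4 on N9 is equatorial. Whether this chair is the lower of the two was not computed. What shape does the ring reach? From the chair the ring passes to a twist-boat. How deeply does it pucker along the way? The ring's puckering amplitude is 0.55 Å in the chair, 0.57 Å at the transition state and 0.70 Å in the twist-boat. Does the pyramid at N9 change? At the saddle point the angle sum at N9 comes to 341°; it is about 330° in the chair and about 340° in the twist-boat. Does N3 stay flat beside its carbonyl group? The departure from flat about N3-C7 is about 10° at the saddle. The potential stands in for ωB97M-V with def2-TZVPD. Now I turn to the energies. The measure is gas-phase electronic energy, from the starting minimum. The path climbs to a saddle point 8.7 kcal/mol above the start. The barrier belongs to one starting conformer. Counted from the start, the final form is 6.4 kcal/mol higher. From there I read a return barrier of 2.3 kcal/mol. Other ways out of this chair, and the other chair, were not computed.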